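Start with what sits on the reacting carbons in `C=C(N)/[C:6](N)=[C:5](/[C:7]#N)[NH2:2]`. C5 carries the amino nitrogen N2 and the cyano carbon C7. Its partner in the double bond, C6, carries an amino group of its own and an amino-substituted vinyl group. In the product `C=C(N)[C:6](N)([C:7]#N)[C-:5]=[NH2+:2]` the cyano group stands on C6, which is now a saturated carbon with four substituents, while C5 is drawn with a negative charge next to a positively charged N2. So the cyano group moves from one carbon to its neighbour. In the course of this C6-C7 forms and C5-C7 breaks. As drawn, C5-C6 drops to a single bond and C5-N2 rises to a double bond. The three atoms C5, C6 and C7 make up a ring of three atoms at the transition state.

What would one expect from the structures alone? The forecaster pictured the cyano carbon bridging the two carbons on its way across, and it reasoned that such a shift would pass over one saddle point with no intermediate. The forecaster reasoned that the product, with separated charges and no conjugation left, should lie above the reactant, so the transition state was expected to look like the product. The forecaster thought that the bridging contact to C6 would build up while the old bond to C5 was still mostly intact, so the new bond should change ahead of the old one. On the height of the climb, the forecaster argued that the amino groups would ease the charge growing on C5, but that parting with a strong bond to the cyano group and giving up the conjugation should keep the cost up.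

Now walk along the path. Two conventions are needed for that: the level is B3LYP-D3(BJ)/def2-SVP in the gas phase and the energies are given in electronic energy, unless something else is named; a barrier is counted from the minimum at the reactant end of the path. Also, by bond order is meant the Wiberg bond order in the IAO basis.

The thing to watch on the way up is how close C7 has come to C6 and how firmly it still sits on C5. In the calculation, 27% into the stretch of the path in which the bonds change, the electronic energy at B3LYP-D3(BJ)/def2-SVP in the gas phase stands at 55.1 kcal/mol above the minimum at the reactant end of the path; C6-C7 is 1.84 Å long (bond order 0.30), C5-C7 is 1.50 Å long (0.97).

Where is the top, and what does it cost to get there? The calculation gives a 64.9 kcal/mol barrier in electronic energy above the minimum at the reactant end of the path at B3LYP-D3(BJ)/def2-SVP in the gas phase. With single-point energies on the same geometries it gives a 63.6 kcal/mol barrier in electronic energy above the minimum at the reactant end of the path at ωB97M-V/def2-TZVP//B3LYP-D3(BJ)/def2-SVP in the gas phase. On the height: the blind forecast of 45.0 kcal/mol for the barrier in electronic energy above the minimum at the reactant end of the path at B3LYP-D3(BJ)/def2-SVP in the gas phase came out 19.9 kcal/mol too low. On where the top lies, the blind forecast that the transition state would be late does not hold: judged by how far the bond changes have come, the transition state is central.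

Beyond the top, look at the same two distances again, now near the product end, where the cyano group has to be judged by its hold on C6. According to the calculation, 97% into the stretch of the path in which the bonds change, the electronic energy at B3LYP-D3(BJ)/def2-SVP in the gas phase stands at 50.9 kcal/mol above the minimum at the reactant end of the path; C6-C7 is 1.51 Å long (bond order 0.93), C5-C7 is 2.09 Å long (0.10).

Is there any resting place between the two ends? On the shape of the path, the blind forecast that the path would run in one stage holds: the path has a single stage. That leaves the question of which of the two bonds to C7 moves ahead of the other. On the sequence: the forecast that C6-C7 would change before C5-C7 along the path has the numbers leaning in its favour: they put C6-C7 ahead, though not by enough on every measure for a firm call.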